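A: Here is the step: `C1([C@H]2[C@H](OC([C@@](C)(O)CC)=O)[C@@H]([C@@]([CH:1]=[CH2:7])([C@H]([C@H]2OC(C)=O)OC1=O)C)C(C=O)=C)=C.c1c(ccc(F)c1)[C:4]#[N+:6][O-:8]>>C1(=O)C(=C)[C@@H]2[C@@H]([C@H](O1)[C@@](C)([C@@H](C(=C)C=O)[C@H]2OC(=O)[C@@](O)(CC)C)[C@@H:1]1[CH2:7][C:4](=[N:6][O:8]1)c1ccc(cc1)F)OC(=O)C`. The forecaster thought that the nitrile oxide would add across the terminal vinyl group of the substrate in one step, with the new bonds forming unevenly.

B: Name the class as drawn.

A: The drawing shows a cycloaddition of a nitrile oxide to a terminal alkene.

B: What information went into the forecast?

A: The forecaster was shown the drawings, the changing bonds, the method and what was asked, but no number.

B: Which new bond did it expect to be shorter at the transition state?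

A: The forecaster expected C7-C4 to be shorter than C1-O8. The forecaster pictured C7 as the open terminal carbon. It reasoned that C1 stood beside a quaternary ring carbon with its methyl group. The forecaster argued that the ring, the methyl group and the nearby side chain would hold O8 further out from C1.

B: What did it expect for the barrier?

A: The forecaster judged the alkene to be electronically close to a simple monosubstituted olefin. It reasoned that nitrile oxides were reactive partners for such an alkene. It thought the para-fluorine would change the barrier very little.

B: Would the surroundings of C1 cost anything?

A: The forecaster expected a small added cost there. It argued that attractive contact between the aryl ring and the substrate in the gas phase would offset that cost or slightly outweigh it. It concluded that the barrier would stay near the value for a simple alkene.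

B: What stands behind the energies of the calculation?

A: Both geometries and energies are those of the neural network potential OrbMol v2. The potential mimics ωB97M-V/def2-TZVPD. Geometries and energies both include a correction from a small network taught on similar steps at the potential's target DFT level. Energies are gas-phase electronic energy, measured from the isolated molecules.

B: How high is the step?

A: The computation finds a barrier that comes to 11.2 kcal/mol. The blind forecast of 12.0 kcal/mol for the barrier proved 0.8 kcal/mol too high. The barrier belongs to one initial conformer.

B: And the two sides of the reaction?

A: The step comes with a reaction energy of -52.7 kcal/mol, between the separated, relaxed molecules of both sides.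

B: How do the bonds look at the transition state?

A: GFN2-xTB yielded charges and Wiberg bond orders. The new bonds carry a bond order of 0.27 for C7-C4 in the transition structure and a bond order of 0.19 for C1-O8.

B: And the multiple bonds of the two reactants?

A: Within the alkene the saddle point shows a bond order of 1.69 for C7-C1 at the transition state. Within the nitrile oxide it shows a bond order of 2.07 for C4-N6 and a bond order of 1.37 for N6-O8.

B: What lengths do the new bonds have in the product?

A: The product has a C7-C4 distance of 1.50 Å at the product end of the path and C1-O8 at 1.45 Å at the product end.

B: And at the transition state, on the carbon side?

A: Here the calculation finds C7-C4 measuring 2.15 Å in the transition state. The guess of 2.22 Å for C7-C4 came out 0.07 Å too long.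

B: The oxygen side?

A: On that side stands C1-O8 at 2.31 Å at the saddle. The guess of 2.38 Å for C1-O8 was 0.07 Å too long.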